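`CC(=O)[C:7]1=[CH:6][CH2:5]N(C)[CH2:1]1`

Bonds to make and break: H5-H1 forms, H5-C5 and C1-H1 break, and the whole change is drawn here: `CC(=O)[C:7]1=[CH:6][CH2:5]N(C)[CH2:1]1>>CC(=O)[c:7]1[cH:6][cH:5]n(C)[cH:1]1.[H][H]`.

The step drawn here, read from left to right, is a loss of dihydrogen from a five-membered ring (a 1,4-elimination across the ring).

The reactant, `CC(=O)[C:7]1=[CH:6][CH2:5]N(C)[CH2:1]1`, is a five-membered ring of four carbons and one nitrogen. Going round it: C1, the ring nitrogen, C5, C6, C7, and back to C1. The nitrogen carries a methyl group and is bonded to C1 and C5. C6-C7 is the one double bond in the ring. C6 bears one hydrogen, and C7 bears an acetyl group, joined through its carbonyl carbon. C1 and C5 are the two ring methylene carbons, each with two hydrogens as drawn, and one hydrogen on each is named here after its carbon: H1 on C1, H5 on C5. So the two named hydrogens are on the two carbons flanking the nitrogen. The ring is unsymmetrical: C1 is bonded to the acetyl-bearing C7, and C5 is bonded to C6, which bears hydrogen.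

H5 loses its bond to C5, H1 loses its bond to C1, and the one new sigma bond joins these two hydrogens in dihydrogen, `[H][H]`. Within the ring, C5-C6 gains double-bond character, C7-C1 gains double-bond character, and C6-C7 drops to a single bond, reading the ring in its alternating drawing. The other product, `CC(=O)[c:7]1[cH:6][cH:5]n(C)[cH:1]1`, is a pyrrole: its new double bonds are C5-C6 and C7-C1, and C1 and C5 now bear one hydrogen each.

Counted from the reactant at its lowest located minimum; in this class one molecule passes through the saddle point; all at B3LYP-D3(BJ)/def2-SVP in the gas phase, the geometries and harmonic frequencies too.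

Vibrations keep half a quantum each even at absolute zero: the zero-point energy; its change on the way to the saddle point goes into the barrier.

In electronic energy 44.8 kcal/mol, with zero-point energy 40.2 kcal/mol: this reaction's correction comes to -4.6 kcal/mol.

Four in five of 159 counted reactions of the class show a correction from -5.1 kcal/mol to -4.5 kcal/mol, median -4.6 kcal/mol.

A margin of 0.5 kcal/mol around the electronic barrier less 4.6 kcal/mol took in at least four in five of these reactions: keep it for a further reaction.

44.8 kcal/mol less 4.6 kcal/mol leaves 40.2 kcal/mol; computed: 40.2 kcal/mol; the gap, 0.0 kcal/mol, lies inside the margin.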